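Two new bonds have to be made in `c1csc([C:6]#[N+:1][O-:4])c1.c1csc([CH:5]=[CH2:7])n1>>c1csc([C:6]2=[N:1][O:4][C@H:5](c3nccs3)[CH2:7]2)c1`: C6-C7 and O4-C5. In `[O-:4][N+:1]#[C:6]c1cccs1`, C6 carries the thiophene ring and is joined to N1, and N1 carries O4. In `[CH2:7]=[CH:5]c1nccs1`, C7 is the methylene end of the alkene and C5 carries the thiazole ring. No bond breaks as drawn. C7-C5 drops to a single bond, and C6-N1, drawn triple on the left, is drawn double on the right. The step drawn here, read from left to right, is a 1,3-dipolar cycloaddition of a nitrile oxide to an alkene. The product `c1csc([C:6]2=[N:1][O:4][C@H:5](c3nccs3)[CH2:7]2)c1` holds C6, N1, O4, C5 and C7 in a ring of five atoms.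

The saddle point, where the reacting atoms form a ring of five atoms, was optimised at B3LYP-D3(BJ)/def2-SVP, as were the minima on both sides. Every other level here is a single point on those geometries. How high is the barrier at the level of the optimisation? What do the other levels give on these structures, and how far does each number stand from the first?

Unless the sentence names something else, read every energy as electronic energy at B3LYP-D3(BJ)/def2-SVP in the gas phase and every barrier as measured from the separated molecules. For this saddle point the calculation gives a barrier of 6.1 kcal/mol in electronic energy above the separated molecules at B3LYP-D3(BJ)/def2-SVP in the gas phase. Taking the basis sets in turn, the single points give a barrier of 4.6 kcal/mol in electronic energy above the separated molecules at B3LYP-D3(BJ)/6-31G(d)//B3LYP-D3(BJ)/def2-SVP in the gas phase. The next basis set gives a barrier of 8.3 kcal/mol in electronic energy above the separated molecules at B3LYP-D3(BJ)/def2-TZVP//B3LYP-D3(BJ)/def2-SVP in the gas phase. The remaining level, with its change of functional, gives a barrier of 6.5 kcal/mol in electronic energy above the separated molecules at PBE0-D3(BJ)/def2-SVP//B3LYP-D3(BJ)/def2-SVP in the gas phase.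

Now the product side of the step. The optimisation level itself yields a -42.3 kcal/mol reaction energy in electronic energy between the separate, relaxed molecules of the two sides at B3LYP-D3(BJ)/def2-SVP in the gas phase. The single points, in the same order, yield a -46.7 kcal/mol reaction energy in electronic energy between the separate, relaxed molecules of the two sides at B3LYP-D3(BJ)/6-31G(d)//B3LYP-D3(BJ)/def2-SVP in the gas phase. Next stands a -38.4 kcal/mol reaction energy in electronic energy between the separate, relaxed molecules of the two sides at B3LYP-D3(BJ)/def2-TZVP//B3LYP-D3(BJ)/def2-SVP in the gas phase. The remaining level yields a -49.2 kcal/mol reaction energy in electronic energy between the separate, relaxed molecules of the two sides at PBE0-D3(BJ)/def2-SVP//B3LYP-D3(BJ)/def2-SVP in the gas phase.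

Back at the saddle point, what separates each single point from the level of the geometry? For the basis set taken first, with B3LYP-D3(BJ)/def2-SVP as the reference, B3LYP-D3(BJ)/6-31G(d)//B3LYP-D3(BJ)/def2-SVP gives a barrier, counted from the separated molecules, that is 1.5 kcal/mol lower, in electronic energy in the gas phase. For the next basis set, with B3LYP-D3(BJ)/def2-SVP as the reference, B3LYP-D3(BJ)/def2-TZVP//B3LYP-D3(BJ)/def2-SVP gives a barrier, counted from the separated molecules, that is 2.2 kcal/mol higher, in electronic energy in the gas phase. For the remaining level, with B3LYP-D3(BJ)/def2-SVP as the reference, PBE0-D3(BJ)/def2-SVP//B3LYP-D3(BJ)/def2-SVP moves the barrier, counted from the separated molecules, by no more than 0.4 kcal/mol, in electronic energy in the gas phase: the two values count as about the same. Outside that comparison, ωB97M-V/def2-TZVP, which benchmarks usually find more accurate, gives this step a reaction energy of -51.2 kcal/mol on the same geometries.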